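`CC[S@:3](=O)[O:4][CH2:7][C:1]#[C:9]C(C)(C)C`

An ethyl group and a doubly bonded oxygen sit on the sulfur S3, and a tert-butyl group sits on the alkyne carbon C9, in the step `CC[S@:3](=O)[O:4][CH2:7][C:1]#[C:9]C(C)(C)C>>CC[S@:3](=O)(=[O:4])[C:9](C(C)(C)C)=[C:1]=[CH2:7]`. The step drawn here, read from left to right, is a [2,3] rearrangement of a propargyl sulfinate to an allenyl sulfone. In the reactant, S3 is a stereocentre as drawn and is also bonded to O4. That oxygen carries the methylene carbon C7, which is joined to C1, the alkyne carbon bonded only to C7 and C9. C1 and C9 share the triple bond. In the product, the allene runs from C9 through C1 to the methylene end C7. C9 bears the tert-butyl group and S3, and the sulfur of the sulfone carries the ethyl group, two doubly bonded oxygens and C9. Between these two structures, C9-S3 forms and C7-O4 breaks. C1-C7 rises to a double bond, and O4-S3 rises to a double bond. C9-C1, triple in the reactant, is drawn double in the product. At the saddle point the reacting atoms form a ring of five atoms. One level serves throughout, B3LYP-D3(BJ)/def2-SVP, and the energies are electronic; no structure was relaxed in a solvent model: each such model acts on the gas-phase geometries as they are; each barrier stands above the reactant at its lowest located minimum. This step's barrier stands at 31.9 kcal/mol in the gas phase and at 29.8 kcal/mol in a conductor-like polarizable continuum model of acetonitrile; the shift with the change of medium is -2.1 kcal/mol. Across the 79 steps counted in this class, the same change of medium shifts the barrier by -1.9 kcal/mol in the median, and by -3.1 kcal/mol to -1.3 kcal/mol in eight of ten; this step is one of the counted; it lies within that span. Should a further step of the class come up, take 1.9 kcal/mol off its barrier in the gas phase to estimate the one in the conductor-like model of acetonitrile; the margin that goes with the estimate is 1.2 kcal/mol, the span's greatest distance from the median; the margin speaks of the shift alone and leaves open whether the continuum model is right; the margin of this class is larger than half of its median shift (1.2 kcal/mol against 1.9 kcal/mol): in eight of ten counted steps the barrier shifts the same way, by -3.1 kcal/mol at one end and -1.3 kcal/mol at the other. Carried out on this step, the rule gives 31.9 kcal/mol less 1.9 kcal/mol, that is 30.0 kcal/mol, beside 29.8 kcal/mol computed in the conductor-like model of acetonitrile; the gap, 0.2 kcal/mol, lies inside the margin; without the 1.9 kcal/mol of the rule the gap is 2.1 kcal/mol.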